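`C[C@:5]1([N+](=O)[O-])[CH:7]=[CH:3][O:9]1`

At the reacting atoms, C5 carries a methyl group and a nitro group, while C7 and C3 carry one hydrogen each. The reaction as drawn runs from `C[C@:5]1([N+](=O)[O-])[CH:7]=[CH:3][O:9]1` to `C/[C:5]([N+](=O)[O-])=[CH:7]/[CH:3]=[O:9]`. As drawn, from left to right, this step is a four-electron ring opening of a 2H-oxete.

The starting material is a four-membered ring made of one oxygen and three carbons. In it, C5 is a stereocentre bonded to O9 and C7, C7 and C3 share the ring double bond, and O9 links C3 back to C5. The product is an open chain: a nitroalkene that ends in an aldehyde. The O9-C5 bond breaks, and no bond forms between atoms that were apart. C7-C5 rises to a double bond, C3-C7 drops to a single bond, and O9-C3 rises to a double bond, the carbonyl of the aldehyde. C5 ends up as an alkene carbon, and the product has no stereocentre.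

The geometries come from B3LYP-D3(BJ)/def2-SVP and stay the same at both levels; a reaction energy is the difference between the reactant and the product, each at its lowest located minimum; electronic energies in the gas phase are used throughout. At B3LYP-D3(BJ)/def2-SVP this step's reaction energy is -25.1 kcal/mol; at ωB97M-V/def2-TZVP it is -20.2 kcal/mol: a shift of +4.9 kcal/mol. For this class (319 counted steps), the median shift is +4.3 kcal/mol, with eight of ten between +2.6 kcal/mol and +5.8 kcal/mol; this step is among those counted and lies inside that span. Given a further step of the class, the class's rule gives its reaction energy at ωB97M-V/def2-TZVP as the one at B3LYP-D3(BJ)/def2-SVP plus 4.3 kcal/mol; the margin is 1.7 kcal/mol, as far as that span reaches from the median; that margin is on the change of level alone. This step by the rule: -25.1 kcal/mol plus 4.3 kcal/mol comes to -20.8 kcal/mol; the calculation at ωB97M-V/def2-TZVP has -20.2 kcal/mol, a gap of 0.6 kcal/mol, inside the margin.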